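`C=C/C=C/[c:1]1o[cH:3][cH:4][cH:7]1.FC(F)C[CH:8]=[O:6]`

The bonds change in a ring of six atoms at the saddle point, made up of C1, C7, C4, C3, C8 and O6, and the shape of this transition state is endo. Which molecules bring those atoms, and what has to happen to them? The step as drawn is `C=C/C=C/[c:1]1o[cH:3][cH:4][cH:7]1.FC(F)C[CH:8]=[O:6]>>C=C/C=C/[C@@:1]12O[C@@H:3]([CH:4]=[CH:7]1)[C@@H:8](CC(F)F)[O:6]2`. As drawn, from left to right, this step is a hetero-Diels-Alder reaction of a diene with a heterodienophile.

Read the structures atom by atom. C1, C3, C4 and C7 belong to the five-membered ring with its oxygen, and C1 carries the butadienyl chain. C8 and O6 are the aldehyde carbon and its oxygen, with the difluoroethyl group on C8. Two bonds form, C3-C8 and C1-O6. C8-O6 drops to a single bond, C3-C4 and C7-C1 drop to single bonds, and C4-C7 rises to a double bond. C1 then carries two oxygen atoms, the ring oxygen and O6.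

What has to be known now? How high does the saddle point stand above the separated molecules, where does the product lie against them, and how much of each answer belongs to the level that gave it?

The saddle point and the minima on both sides were optimised at B3LYP-D3(BJ)/def2-SVP, and each further level here is a single point on those geometries. The level is B3LYP-D3(BJ)/def2-SVP in the gas phase, the energies are given in electronic energy and a barrier is counted from the separated molecules, unless something else is named.

Start with the level of the geometry. The calculation finds a barrier of 22.4 kcal/mol in electronic energy above the separated molecules at B3LYP-D3(BJ)/def2-SVP in the gas phase. The step as a whole carries a reaction energy that comes to 10.3 kcal/mol in electronic energy between the separate, relaxed molecules of the two sides at B3LYP-D3(BJ)/def2-SVP in the gas phase.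

What comes out when these structures go to another level, with functional and basis set both different? On those geometries, the calculation yields a barrier of 23.4 kcal/mol in electronic energy above the separated molecules at M06-2X/6-311+G(d,p)//B3LYP-D3(BJ)/def2-SVP in the gas phase. For the two ends of the step, the same geometries yield a reaction energy that comes to 4.4 kcal/mol in electronic energy between the separate, relaxed molecules of the two sides at M06-2X/6-311+G(d,p)//B3LYP-D3(BJ)/def2-SVP in the gas phase.

One question remains: what does a further basis set give on the same functional? The computed result is a barrier of 25.1 kcal/mol in electronic energy above the separated molecules at M06-2X/def2-TZVP//B3LYP-D3(BJ)/def2-SVP in the gas phase. Beside it stands a reaction energy that comes to 6.1 kcal/mol in electronic energy between the separate, relaxed molecules of the two sides at M06-2X/def2-TZVP//B3LYP-D3(BJ)/def2-SVP in the gas phase.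

How large is the shift against the level of the geometry? Set against B3LYP-D3(BJ)/def2-SVP, M06-2X/def2-TZVP//B3LYP-D3(BJ)/def2-SVP raises the barrier, counted from the separated molecules, by 2.7 kcal/mol; both barriers are in electronic energy in the gas phase.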